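Start with what the forecaster could see, and what it could not. It had the drawn structures, the list of bonds that change, the method and the question. It had no energy, no length and no bond order from the calculation.

So look at the drawing yourself. The reactant is `C[C:1](C)([CH:4]=[O:2])[CH:9](O)[NH2:3]`. C1 carries two methyl groups, the aldehyde carbon C4 and the carbon C9, and C9 carries a hydroxyl group and the amino nitrogen N3. What has to happen? O2-H3 forms, N3-H3 breaks and C1-C9 breaks, and the molecule falls apart into `C[C:1](C)=[CH:4][OH:2]` and `[H]/[N:3]=[CH:9]\O`. Count the reacting atoms: H3, N3, C9, C1, C4 and O2 make a ring of six at the transition state.

How did the forecast go from there? The forecaster pictured all the changes happening in one pass around that ring, with no catalyst to assist. It reasoned that the two methyl groups on C1 would weaken the breaking carbon-carbon bond and would support the new double bond. It thought that both fragments, an enol and an iminol, should be higher in energy than their tautomers, so the step should cost energy. From that cost the forecaster inferred that the transition state would be late and would look like the products. C1-C9 was therefore expected to be stretched a good way, and H3 was expected to sit past the midpoint toward O2. For the height, the forecaster argued that fragmentations of this type should already demand much energy, and that the energy cost of the step should push the figure up further.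

Now to the optimised saddle point, bond by bond. Where is the carbon-carbon bond? The molecule begins with a C1-C9 distance of 1.56 Å at the reactant end of the path, and the saddle point has a C1-C9 distance of 2.53 Å at the transition state. The forecast of 2.15 Å for C1-C9 came out 0.38 Å too short. And where is the hydrogen? Its new partner is found with an O2-H3 distance of 1.42 Å. On that contact, the forecast of 1.25 Å for O2-H3 came out 0.17 Å too short. Its old partner N3 keeps it with an N3-H3 distance of 1.13 Å.

Lengths are one measure; bond orders are another. A word on terms: by bond order is meant the Wiberg bond order in the IAO basis, by charge the IAO charge, at B3LYP-D3(BJ)/def2-SVP. How far has each bond come? In the computed structure C1-C9 stands at 78% of its change in bond order at the transition state, while N3-H3 stands at 37% of its change in bond order and O2-H3 stands at 34% of its change in bond order. You can also ask for the mean: on average the three forming and breaking bonds stand at 50% of their change in bond order. As for the place of the saddle point on the path, the blind forecast that the transition state would be late does not hold: the saddle point is central.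

That leaves the energy. The convention comes before any figure: unless something else is named, an energy here is an electronic energy at ωB97M-V/def2-TZVP on geometries from B3LYP-D3(BJ)/def2-SVP in the gas phase, and a barrier is counted from the minimum at the reactant end of the path. How high is the climb? The calculation finds a barrier of 41.1 kcal/mol in electronic energy above the minimum at the reactant end of the path at ωB97M-V/def2-TZVP//B3LYP-D3(BJ)/def2-SVP in the gas phase. The blind forecast of 45.0 kcal/mol for the barrier in electronic energy above the minimum at the reactant end of the path at ωB97M-V/def2-TZVP//B3LYP-D3(BJ)/def2-SVP in the gas phase came out 3.9 kcal/mol too high.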